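Question: in `C=C([N:5]=[CH2:6])/[C:9](C)=[CH:7]\C>>C=C1[N+:5](=[CH2:6])[C@@H:7](C)[C-:9]1C`, how do C7-N5 and C9-C7 change, and what barrier does the step face?

A carbon-nitrogen bond forms and a carbon-carbon double bond becomes a single bond: this step and the other members of its class, steps that start from one molecule, taken from a public data set and computed anew, share this pattern of bonds. In the steps of one class the same bonds change and the same ones share an atom; the members have at most 10 non-hydrogen atoms.

The new bond is C7-N5, and C9-C7 drops to a single bond in the same step. The reactant is an acyclic molecule of eight non-hydrogen atoms with two carbon-carbon double bonds and one carbon-nitrogen double bond. N5 carries a double bond to the methylene carbon C6 and a single bond to an unlabelled carbon, which also bears a terminal methylene group. That unlabelled carbon is joined on its other side to C9. C9 carries a methyl group and its double bond to C7, and C7 carries one hydrogen and a methyl group. Two atoms separate N5 from C7: the unlabelled carbon and C9. The product is drawn overall neutral with two formal charges, and it holds a four-membered ring of three carbons and one nitrogen. N5 now has three neighbours and a formal positive charge, C9 bears a formal negative charge beside its methyl group, and C7 has become a stereocentre bearing hydrogen, methyl, N5 and C9.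

In this class one molecule passes through the saddle point; level, geometries and harmonic frequencies: B3LYP-D3(BJ)/def2-SVP, gas phase; both barriers count from the minimum at the reactant end of the path. The zero-point energy is the vibrational energy left at absolute zero; the saddle point's share less the starting point's is added to the electronic barrier. This step has an electronic barrier of 57.2 kcal/mol; with zero-point energy it stands at 55.1 kcal/mol: a correction of -2.1 kcal/mol. The class is counted over 77 steps: their median correction is -2.0 kcal/mol, and four in five of them fall between -2.7 kcal/mol and -1.3 kcal/mol; the step told here lies inside that range. To estimate a further step of this class, take 2.0 kcal/mol off its electronic barrier and expect to be within 0.7 kcal/mol, as for at least four in five counted steps. 57.2 kcal/mol less 2.0 kcal/mol leaves 55.2 kcal/mol; computed: 55.1 kcal/mol; the gap, 0.1 kcal/mol, lies inside the margin.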